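`C[c:5]1[n:9][cH:6][cH:2][n:3][n:10]1.CC(=O)[C:1](C)=[CH2:7]`

C5 in the ring of `C[c:5]1[n:9][cH:6][cH:2][n:3][n:10]1` carries a methyl group and sits between N9 and N10. Across the ring, C2 carries only a hydrogen and has N3 and C6 as neighbours. The ring has six atoms, three of them nitrogen. In `[CH2:7]=[C:1](C)C(C)=O` the alkene has a bare methylene end, C7, and a substituted end, C1, and C1 bears a methyl group and an acetyl group. Two bonds form: C5-C1 and C2-C7. C1-C7 drops to a single bond. In the drawn product a double bond between N3 and N10 bridges C2 and C5, and a second double bond joins N9 and C6. No bond breaks in the drawing.

From the structures one would expect a cycloaddition with the ring as the diene across C5 and C2 and the alkene as the other part. The forecaster reasoned that the ring would want an electron-rich partner. The acetyl group should pull density from the alkene, so the pairing would be mismatched in polarity and the barrier should suffer for it. The forecaster argued that C5-C1 would join two substituted carbons and would form reluctantly. C2-C7 should come more easily, since it would join the methylene end to the ring carbon with only a hydrogen. The forecaster expected C2-C7 to run clearly ahead of C5-C1. Both bonds should still develop in the same transition state. The forecaster reasoned that the nitrogens would stabilise charge too weakly to split off an intermediate, so a path of one stage would result. The forecaster judged that the transition state would lie roughly midway. The estimate of the barrier would have to carry both the mismatch and the contact at C5-C1.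

Now the path itself. What follows is electronic energy at B3LYP-D3(BJ)/def2-SVP in the gas phase wherever nothing else is named, with each barrier counted from the complex of the two partners. Throughout, charges are IAO charges and bond orders are Wiberg bond orders in the IAO basis. What to watch on the way is the pair of distances across the two new bonds, with their bond orders beside them.

At 24% of the stretch of the path in which the bonds change the electronic energy at B3LYP-D3(BJ)/def2-SVP in the gas phase is 17.4 kcal/mol above the complex of the two partners, with C5-C1 at 2.60 Å (bond order 0.10), C2-C7 at 2.25 Å (0.19).

Where does the transition state lie? The transition state comes at 48% of the stretch of the path in which the bonds change. As to its place on the path, the blind forecast that the transition state would be central holds: judged by how far the bond changes have come, the transition state is central. Now the same two distances again, with the energy beside them.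

At 50% of the stretch of the path in which the bonds change the electronic energy at B3LYP-D3(BJ)/def2-SVP in the gas phase is 24.4 kcal/mol above the complex of the two partners, with C5-C1 at 2.40 Å (bond order 0.28), C2-C7 at 1.90 Å (0.55).

How high is the climb? The calculation arrives at a barrier in electronic energy above the complex of the two partners at B3LYP-D3(BJ)/def2-SVP in the gas phase that comes to 24.4 kcal/mol. Beside it stands a barrier in electronic energy above the complex of the two partners at ωB97M-V/def2-TZVP//B3LYP-D3(BJ)/def2-SVP in the gas phase that comes to 27.0 kcal/mol. The blind forecast of 27.0 kcal/mol for the barrier in electronic energy above the complex of the two partners at B3LYP-D3(BJ)/def2-SVP in the gas phase lies 2.6 kcal/mol over the calculated value.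

And the sequence of the two new bonds? At the saddle point itself, C2-C7 is further along than C5-C1 at the transition state. Over the whole stretch, C2-C7 reaches half of its change at 45% of the stretch of the path in which the bonds change, and C5-C1 reaches half of its change at 66% of that stretch. The blind forecast that C2-C7 would change before C5-C1 along the path holds: along the path C5-C1 lags behind C2-C7. The forecast that the path would run in one stage holds: the path has a single stage.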